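On the left of `[H]/N=[C:8]1\[C-:5](O)[C@@H:1](O)[NH2+:6]1>>[H]/N=[C:8](\[C:5](O)=[CH:1]/O)[NH2:6]`, a hydroxyl group sits on C1 and another on C5, and an imino group sits on C8, which is bonded to both C5 and N6. What changes in this step is this: a carbon-nitrogen bond breaks and a carbon-carbon single bond becomes a double bond; the class of this step holds steps that start from one molecule, taken from a public data set and computed anew, that share one pattern of such changes with it. In the steps of one class the same bonds change and the same ones share an atom; the members have at most 10 non-hydrogen atoms. The reactant `[H]/N=[C:8]1/[NH2+:6][C@H:1](O)[C-:5]1O` is a four-membered ring of C1, C5, C8 and N6. C1 holds one hydrogen beside its hydroxyl group and is a stereocentre as drawn. C5 holds its hydroxyl group and the formal negative charge, and it has no hydrogen. N6 holds two hydrogens and the formal positive charge, and it links C8 to C1. The two charged atoms stand across the ring from each other. The N6-C1 bond breaks, which opens the ring, and C5-C1 rises to a double bond. The product `[H]/N=[C:8]([NH2:6])\[C:5](O)=[CH:1]/O` is an open chain, uncharged as drawn: N6 is now an amino group on C8, beside the imino group, and the new double bond C5-C1 carries a hydroxyl group at each end. Geometries from B3LYP-D3(BJ)/def2-SVP; on them electronic energies in the gas phase, barriers from the minimum at the reactant end of the path. This step's barrier reads 12.2 kcal/mol at B3LYP/def2-SVP and 12.1 kcal/mol at B3LYP-D3(BJ)/def2-SVP, a move by -0.1 kcal/mol. Among the 87 steps of its class computed alike the median move is +0.2 kcal/mol; between -0.1 kcal/mol and +0.5 kcal/mol lie eight of ten: this step lies at the lower edge of that span. In the median the class hardly moves, by +0.2 kcal/mol: what matters is the allowance; what carries over to a next step computed alike is the barrier at B3LYP/def2-SVP plus the class's median, with an allowance of 0.3 kcal/mol, as an estimate of the barrier at B3LYP-D3(BJ)/def2-SVP: in the class itself that held for eight of ten or more of the steps. If nothing is added, this step's barrier at B3LYP/def2-SVP is 0.1 kcal/mol off the one at B3LYP-D3(BJ)/def2-SVP; once the median is added the distance is 0.3 kcal/mol (the sum: 12.4 kcal/mol): within the allowance; for this one step adding the median widens the miss. This step is one of the 87 steps counted.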